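Two new bonds have to be made in `C[C:3](C)=[N+:8]=[N-:9].C[C:2]#[C:5]C1OCCO1>>C[C:3]1(C)[N:8]=[N:9][C:2](C)=[C:5]1C1OCCO1`: C3-C5 and N9-C2. The step drawn here, read from left to right, is a 1,3-dipolar cycloaddition of a diazo compound to an alkyne. In the diazo compound `C[C:3](C)=[N+:8]=[N-:9]`, C3 carries two methyl groups and a double bond to N8. N8 is bonded to C3 and N9 alone and bears the formal positive charge, while the terminal N9 bears the formal negative charge. In the alkyne `C[C:2]#[C:5]C1OCCO1`, a triple bond joins C2 and C5. C2 carries one methyl group, and C5 carries a saturated five-membered ring with two oxygen atoms. The new ring has five atoms: C3, N8 and N9 come from the diazo compound, C2 and C5 from the alkyne. Every atom of both partners is present in the drawn product `C[C:2]1=[C:5](C2OCCO2)[C:3](C)(C)[N:8]=[N:9]1`. There, C3-N8 drops to a single bond and C5-C2 is a double bond. C3 keeps both methyl groups and is a ring atom with four single bonds. The ring with the two oxygen atoms stays on C5, and none of its own bonds changes as drawn. N8 and N9 carry no formal charge in the product.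

Numbers can now enter. For what comes next, here the level is B3LYP-D3(BJ)/def2-SVP in the gas phase, energies are told in electronic energy and a barrier is measured from the complex of the two partners, save where something else is named, and the bond orders are of Wiberg's kind, in the IAO basis. The distances to watch are C3-C5 and N9-C2: at 24% of the stretch of the path in which the bonds change, the electronic energy at B3LYP-D3(BJ)/def2-SVP in the gas phase is 14.8 kcal/mol above the complex of the two partners, with C3-C5 at 2.43 Å (bond order 0.17), N9-C2 at 2.42 Å (0.16). Where does the transition state lie? The transition state is reached at 33% of the stretch of the path in which the bonds change. How far have the two forming bonds come there? The two forming bonds have made 24% of their change in bond order at the transition state, on average: by that measure (under 40% early, over 60% late) it is early; where it lies on the way, in per cent of the stretch, is another measure. How high is the transition state? The climb comes out as a barrier of 15.6 kcal/mol above the complex of the two partners, in electronic energy at B3LYP-D3(BJ)/def2-SVP in the gas phase. Beside it stands a barrier of 16.8 kcal/mol above the complex of the two partners, in electronic energy at ωB97M-V/def2-TZVP//B3LYP-D3(BJ)/def2-SVP in the gas phase. The path runs in one stage. On the descent, C3-C5 and N9-C2 are the bonds to read once more: at 99% of the stretch of the path in which the bonds change, the electronic energy at B3LYP-D3(BJ)/def2-SVP in the gas phase is 37.7 kcal/mol below the complex of the two partners, with C3-C5 at 1.60 Å (bond order 0.95), N9-C2 at 1.53 Å (1.00). At 99% of that stretch the path is not yet at its end: the energy there lies 13.5 kcal/mol above the minimum at the product end of the path. The calculation gives a -51.2 kcal/mol reaction energy between the minima at the two ends of the path, in electronic energy at B3LYP-D3(BJ)/def2-SVP in the gas phase.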